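I start with what is drawn. One partner is `O=C1CC[N+:4](=[CH2:3])[N-:5]1`. It is a five-membered ring. N4 carries the positive charge and a double bond to the methylene end C3. N5 carries the negative charge, and it is bonded both to N4 and to the carbonyl carbon of the ring. Two ring methylene groups link N4 to that carbonyl carbon.

The other partner is `c1coc(C[C:8]#[CH:6])n1`. C6 is the alkyne end and carries one hydrogen. C8 is the inner alkyne carbon, and it carries a methylene link to an oxazole ring. No atom of the oxazole ring bears a label.

The drawn product is `O=C1CC[N:4]2[CH2:3][CH:6]=[C:8](Cc3ncco3)[N:5]12`. I read the connections off it. C3 is joined to C6, and N5 is joined to C8. So two bonds form: C3-C6 and N5-C8. C3-N4 drops to a single bond. C6-C8 is triple in the alkyne and double in the product. C6 keeps its hydrogen, and C8 keeps its methylene link. The drawn product carries no formal charges. It has two five-membered rings that share the nitrogen-nitrogen bond, and the oxazole ring hangs on the side chain.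

As drawn, from left to right, this step is a 1,3-dipolar cycloaddition of an azomethine imine to an alkyne.

I fix my terms now, so that each figure means one thing. Unless something else is named, barriers are counted from the complex of the two partners and given in electronic energy, in the gas phase, at B3LYP-D3(BJ)/def2-SVP. By bond order is meant the Wiberg bond order in the IAO basis.

Now I walk the path from the reactant end. I look at the gap between C3 and C6, then at the gap between N5 and C8. 2% of the way along the stretch of the path in which the bonds change, the electronic energy at B3LYP-D3(BJ)/def2-SVP in the gas phase lies 5.6 kcal/mol above the complex of the two partners; C3-C6 measures 2.59 Å (bond order 0.07), N5-C8 measures 2.64 Å (0.05).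

Where does the transition state lie? 32% of the stretch of the path in which the bonds change lies before the transition state.

How high does it stand? The calculation finds a barrier that comes to 12.5 kcal/mol in electronic energy above the complex of the two partners at B3LYP-D3(BJ)/def2-SVP in the gas phase. Beside it stands a barrier that comes to 15.6 kcal/mol in electronic energy above the complex of the two partners at ωB97M-V/def2-TZVP//B3LYP-D3(BJ)/def2-SVP in the gas phase.

How far have the two forming bonds come there? At the transition state the two forming bonds stand, on average, at 28% of their change in bond order; under 40% counts as early and over 60% as late, so it is early; the per cent of the stretch measures something else, the place on the way.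

Do C3-C6 and N5-C8 change together or one after the other? Along the path N5-C8 lags behind C3-C6.

I put a place on each of the two. C3-C6 reaches half of its change at 40% of the stretch of the path in which the bonds change, and N5-C8 reaches half of its change at 61% of that stretch. Along the path the bonds change in one stage.

Next I read C3-C6 and N5-C8 again. 98% of the way along the stretch of the path in which the bonds change, the electronic energy at B3LYP-D3(BJ)/def2-SVP in the gas phase lies 40.1 kcal/mol below the complex of the two partners; C3-C6 measures 1.53 Å (bond order 1.00), N5-C8 measures 1.52 Å (0.97).

From the point at 98% of that stretch the energy has 10.3 kcal/mol yet to fall to the minimum at the product end of the path. For the step, the calculation gives a reaction energy of -50.4 kcal/mol in electronic energy between the minima at the two ends of the path at B3LYP-D3(BJ)/def2-SVP in the gas phase.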